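A: Take the bonds to be made and broken in `CC(C)(C)[C:9]1=[CH:8][CH2:3][N:1]=[N:2][CH2:4]1>>CC(C)(C)[C:9]([CH:8]=[CH2:3])=[CH2:4].[N:1]#[N:2]`.

A: C3-N1 and C4-N2 break. C3-C8 rises to a double bond, C9-C4 rises to a double bond, C8-C9 drops to a single bond, and N2-N1 rises to a triple bond.

B: So the six-membered ring opens and dinitrogen leaves, with the tert-butyl group on C9 on both sides?

A: Yes. The step drawn here, read from left to right, is a retro-Diels-Alder loss of dinitrogen from a 3,6-dihydropyridazine to a diene.

B: What, then, is the barrier of this step? How high is the saddle point, and does one number serve for it? Which way does each kind of energy move that number, and what do other levels give on the same geometries?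

A: One convention, then: barriers are counted from the reactant at its lowest located minimum; unless something else is named they are given in electronic energy, in the gas phase, at ωB97M-V/def2-TZVP//B3LYP-D3(BJ)/def2-SVP.

B: And the height on that footing?

A: The calculation finds a 14.5 kcal/mol barrier in electronic energy above the reactant at its lowest located minimum at ωB97M-V/def2-TZVP//B3LYP-D3(BJ)/def2-SVP in the gas phase.

B: That is the bare electronic energy. Now let the zero-point energy go in.

A: The step then has a 12.6 kcal/mol barrier in electronic energy with zero-point energy above the reactant at its lowest located minimum at ωB97M-V/def2-TZVP//B3LYP-D3(BJ)/def2-SVP in the gas phase.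

B: And the next kind of energy along?

A: Here the step carries a 12.8 kcal/mol barrier in enthalpy above the reactant at its lowest located minimum at ωB97M-V/def2-TZVP//B3LYP-D3(BJ)/def2-SVP in the gas phase.

B: And free energy, with every vibration treated as harmonic?

A: The same saddle point comes to a 12.4 kcal/mol barrier in free energy (harmonic, 1 atm) above the reactant at its lowest located minimum at ωB97M-V/def2-TZVP//B3LYP-D3(BJ)/def2-SVP in the gas phase.

B: Low modes can be handled separately. What happens with them?

A: With that treatment, the figure is a 12.5 kcal/mol barrier in free energy (low modes after Grimme, 1 atm) above the reactant at its lowest located minimum at ωB97M-V/def2-TZVP//B3LYP-D3(BJ)/def2-SVP in the gas phase.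

B: What about the standard state?

A: The standard state of a dissolved species is the reference concentration, a mole per litre, at which its free energy is quoted.

B: Put that in.

A: On that footing the calculation arrives at a 12.4 kcal/mol barrier in free energy (harmonic, 1 M) above the reactant at its lowest located minimum at ωB97M-V/def2-TZVP//B3LYP-D3(BJ)/def2-SVP in the gas phase. The second treatment of the modes brings a 12.5 kcal/mol barrier in free energy (low modes after Grimme, 1 M) above the reactant at its lowest located minimum at ωB97M-V/def2-TZVP//B3LYP-D3(BJ)/def2-SVP in the gas phase.

B: How large is that shift on the level used for the geometries?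

A: Going from electronic energy to free energy (harmonic, 1 M) at B3LYP-D3(BJ)/def2-SVP in the gas phase lowers the barrier, counted from the reactant at its lowest located minimum, by 2.1 kcal/mol. Going from electronic energy to free energy (low modes after Grimme, 1 M) at B3LYP-D3(BJ)/def2-SVP in the gas phase lowers the barrier, counted from the reactant at its lowest located minimum, by 2.0 kcal/mol.

B: Now keep the geometries and change the functional and the basis set. What does each give?

A: In the calculation, with the saddle point and the minima on both sides kept as optimised at B3LYP-D3(BJ)/def2-SVP, the barrier in electronic energy above the reactant at its lowest located minimum in the gas phase comes to 11.2 kcal/mol at B3LYP-D3(BJ)/def2-SVP, 10.5 kcal/mol at B3LYP/6-31G(d), 13.4 kcal/mol at M06-2X/6-311+G(d,p), 13.9 kcal/mol at M06-2X/6-31G(d) and 14.5 kcal/mol at ωB97M-V/def2-TZVP.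

B: And each against the level of the geometries?

A: Going from B3LYP-D3(BJ)/def2-SVP to M06-2X/6-311+G(d,p)//B3LYP-D3(BJ)/def2-SVP, in electronic energy in the gas phase, raises the barrier, counted from the reactant at its lowest located minimum, by 2.2 kcal/mol. Going from B3LYP-D3(BJ)/def2-SVP to M06-2X/6-31G(d)//B3LYP-D3(BJ)/def2-SVP, in electronic energy in the gas phase, raises the barrier, counted from the reactant at its lowest located minimum, by 2.7 kcal/mol. Going from B3LYP-D3(BJ)/def2-SVP to B3LYP/6-31G(d)//B3LYP-D3(BJ)/def2-SVP, in electronic energy in the gas phase, moves the barrier, counted from the reactant at its lowest located minimum, by 0.7 kcal/mol, which counts as about the same.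

B: Where does the step lead?

A: The step closes with a -34.1 kcal/mol reaction energy in electronic energy between the minima at the two ends of the path at ωB97M-V/def2-TZVP//B3LYP-D3(BJ)/def2-SVP in the gas phase.

B: And on the level of the geometries?

A: There the step has a -29.4 kcal/mol reaction energy in electronic energy between the minima at the two ends of the path at B3LYP-D3(BJ)/def2-SVP in the gas phase.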